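`CC(C)/[N:1]=[N:6]/[CH2:5][CH2:7]O`

Student: When I quote a barrier for this rearrangement, how high is it, and how does the number depend on the level named beside it?

Tutor: Let us begin with the bonds. C7-N6 forms and C7-C5 breaks. That is the whole of the drawn change: the carbon C7, which carries the hydroxyl group, leaves its neighbour C5 and attaches itself to the nitrogen N6 that C5 is already bonded to. Written out with labels, the step is `CC(C)/[N:1]=[N:6]/[CH2:5][CH2:7]O>>CC(C)/[N:1]=[N+:6](/[CH2-:5])[CH2:7]O`. In the reactant `CC(C)/[N:1]=[N:6]/[CH2:5][CH2:7]O` the chain runs from N6 through C5 to C7 and on to the oxygen. In the product `[CH2-:5]/[N+:6]([CH2:7]O)=[N:1]/C(C)C` N6 holds three partners, namely N1, C5 and C7, and is drawn with a positive formal charge, while C5 is left as a terminal methylene end with a negative formal charge. The isopropyl group on N1 is untouched.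

At the saddle point the three atoms C5, N6 and C7 form a ring, and N1 stands outside it.

Now the questions. How high is the saddle point for such a shift of a carbon from one atom to its neighbour? What does the charge-separated product cost against the neutral reactant? And what becomes of both answers when the energy is taken again at another level on the same set of optimised structures?

A convention comes before any energy: the level is B3LYP-D3(BJ)/def2-SVP in the gas phase and the energies are given in electronic energy, unless something else is named; a barrier is counted from the minimum at the reactant end of the path.

For the step as optimised, the calculation finds a barrier of 69.2 kcal/mol in electronic energy above the minimum at the reactant end of the path at B3LYP-D3(BJ)/def2-SVP in the gas phase. The product end of the path gives a reaction energy in electronic energy between the minima at the two ends of the path at B3LYP-D3(BJ)/def2-SVP in the gas phase that comes to 32.0 kcal/mol.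

Next, the same level with its dispersion term left out. Here the saddle point has a barrier of 71.0 kcal/mol in electronic energy above the minimum at the reactant end of the path at B3LYP/def2-SVP//B3LYP-D3(BJ)/def2-SVP in the gas phase. Stated as a shift, at B3LYP-D3(BJ)/def2-SVP, in electronic energy, the D3(BJ) dispersion term lowers the barrier, counted from the minimum at the reactant end of the path, by 1.9 kcal/mol. For the product end, this single point yields a reaction energy in electronic energy between the minima at the two ends of the path at B3LYP/def2-SVP//B3LYP-D3(BJ)/def2-SVP in the gas phase that comes to 34.4 kcal/mol.

Then the remaining level of the set. The single points there lead to a barrier of 77.0 kcal/mol in electronic energy above the minimum at the reactant end of the path at M06-2X/def2-TZVP//B3LYP-D3(BJ)/def2-SVP in the gas phase, and for the two ends of the path to a reaction energy in electronic energy between the minima at the two ends of the path at M06-2X/def2-TZVP//B3LYP-D3(BJ)/def2-SVP in the gas phase that comes to 36.1 kcal/mol. Set against the starting level, in electronic energy in the gas phase, the change from B3LYP-D3(BJ)/def2-SVP to M06-2X/def2-TZVP//B3LYP-D3(BJ)/def2-SVP raises the barrier, counted from the minimum at the reactant end of the path, by 7.8 kcal/mol.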